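Which bonds have to be made and broken in `[BH3-:1][NH3+:7].C/[N:5]=[CH:6]/c1ccccc1Cl>>[BH2:1][NH2:7].C[NH:5][CH2:6]c1ccccc1Cl`, and what barrier does this step carry?

The step drawn here, read from left to right, is a transfer of two hydrogens from an amine borane to an imine.

H7-N5 and H1-C6 have to be made, and H7-N7 and B1-H1 have to be broken. In the same step C6-N5 drops to a single bond.

The amine borane `[BH3-:1][NH3+:7]` supplies both hydrogens. In it, one bond joins B1 and N7, and these two atoms carry the formal charges: minus on B1, plus on N7. B1 bears three hydrogens, H1 among them, and N7 bears three hydrogens, H7 among them. The other two hydrogens on each atom stand in no bond that changes.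

The imine `C/[N:5]=[CH:6]/c1ccccc1Cl` receives both hydrogens. Its reacting atoms are the two ends of the double bond C6-N5. N5 bears a methyl group besides C6. C6 bears one hydrogen and a benzene ring, and that ring carries a chlorine atom on the carbon next to the one bonded to C6. The methyl group, the ring and the chlorine atom stand outside the list of changing bonds.

The hydrogen taken from boron is therefore the one that ends on carbon, and the hydrogen taken from nitrogen is the one that ends on nitrogen. H1 connects B1 with C6 in the drawn change, and H7 connects N7 with N5.

What is new on the right is this. In `C[NH:5][CH2:6]c1ccccc1Cl`, C6 bears two hydrogens and N5 bears the former H7, which makes N5 an amine nitrogen. In `[BH2:1][NH2:7]`, B1 and N7 bear two hydrogens each and carry no formal charge, and one bond joins them as drawn.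

Counted from the separated molecules; in this class two molecules meet at the saddle point; all at B3LYP-D3(BJ)/def2-SVP, geometries and harmonic frequencies too, as ideal gases at 298.15 K and 1 atm each. A Gibbs free energy of activation adds to the electronic barrier the changes in zero-point energy, thermal enthalpy and, times minus the temperature, entropy. This reaction's barrier: 5.8 kcal/mol in electronic energy, 15.3 kcal/mol in free energy; the correction is +9.5 kcal/mol. By itself the entropy term is +12.2 kcal/mol: two molecules that moved freely are one unit at the saddle point, and that motion is now vibration. Over 51 counted reactions of the class: a median of +10.0 kcal/mol, +9.1 kcal/mol to +11.7 kcal/mol for four in five; here it lies inside that range. A margin of 1.7 kcal/mol around the electronic barrier plus 10.0 kcal/mol took in at least four in five of these reactions: keep it for a further reaction. For this reaction the sum is 15.8 kcal/mol, the computed barrier 15.3 kcal/mol: a gap of 0.5 kcal/mol, inside the margin. With the geometries unchanged, a better level, ωB97M-V/def2-TZVP, gives this step an electronic barrier of 12.8 kcal/mol.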